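An imine group and an aldehyde group stand on the two carbons of a carbon-carbon double bond in the reactant of `[H]/N=C\[CH:2]=[CH:9]/[CH:4]=O>>[H]/N=C\[CH2:2][CH:9]=[C:4]=O`: the imine carbon is attached to C2, and the aldehyde carbon C4 is attached to C9. The bonds that change in this step: a carbon-hydrogen bond forms, a carbon-hydrogen bond breaks, a carbon-carbon single bond becomes a double bond and a carbon-carbon double bond becomes a single bond; the members of its class, steps that start from one molecule, drawn from a public data set and recomputed here, share this pattern. In the steps of one class the same bonds change and the same ones share an atom; the members have at most 8 non-hydrogen atoms. The reactant is an open chain of four carbons, with nitrogen at one end and oxygen at the other. The nitrogen bears one hydrogen, and so does the imine carbon. C2 and C9 each carry one hydrogen. C4 carries the doubly bonded oxygen and H4, the aldehyde hydrogen. C2 and C4 are not bonded to each other, and C9 stands between them. H4 is bonded to C4 in the reactant and to C2 in the product: C4-H4 breaks and C2-H4 forms. C4-C9 rises to a double bond, and C9-C2 drops to a single bond. At the saddle point, C2, C9, C4 and H4 form a ring of four atoms. The product, also an open chain, is a ketene: C9 is doubly bonded to C4, and C4 is doubly bonded to the oxygen and bears no hydrogen. C9 bears one hydrogen, and C2 is a methylene carbon with two hydrogens, attached to the imine carbon. In this class one molecule passes through the saddle point; level, geometries and harmonic frequencies: B3LYP-D3(BJ)/def2-SVP; an ideal gas, 298.15 K, 1 atm; barriers count from the minimum at the reactant end of the path. To the electronic barrier are added the changes in zero-point energy and thermal enthalpy and the entropy term, which is minus the temperature times the change in entropy. The electronic barrier of this step, 70.2 kcal/mol, becomes 66.3 kcal/mol in free energy: the correction amounts to -3.9 kcal/mol. In the 194 steps counted for this class the median correction is -3.8 kcal/mol, four in five from -4.5 kcal/mol to -2.9 kcal/mol; this step's correction lies inside that range. With 3.8 kcal/mol taken off, the electronic barrier met the barrier in free energy within 0.9 kcal/mol in at least four of five counted steps; the same serves for a further step of the class. What the median correction gives here, 66.4 kcal/mol, misses the computed 66.3 kcal/mol by 0.1 kcal/mol: inside the margin.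

How often such an estimate holds was counted on some computed cases of the class; for further cases it may hold less often.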